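Begin where the forecaster began, with structures and nothing else. It could see the two molecules and the bonds that change; it could see no energy, no distance and no charge from the calculation. You sit in the same seat. Here is the step as drawn: `C[C@@H:2]1[C:4](=O)[CH:1]=[C:9]1c1c(F)c(F)c(F)c(F)c1F>>C/[CH:2]=[C:9](/c1c(F)c(F)c(F)c(F)c1F)[CH:1]=[C:4]=O`.

What can you read off? The reactant holds a four-membered ring. Its members are C2, C4, C1 and C9. C4 carries the carbonyl oxygen, C2 carries a methyl group and a hydrogen, and C9 carries the pentafluorophenyl group. C1 and C9 share the ring double bond. Now look at the right-hand side of the arrow. The ring is gone, and the atoms form an open chain: C4-C2 breaks. Read the drawing atom by atom and you find three more changes. C4-C1 rises to a double bond, C9-C2 rises to a double bond, and C1-C9 drops to a single bond. In the product C4 is bonded to its oxygen and to C1 alone. The methyl group stays on C2, and the pentafluorophenyl group stays on C9. Each of C1 and C2 keeps its one hydrogen. Hold that picture for a moment.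

As drawn, from left to right, this step is an electrocyclic ring opening of a cyclobutenone to a vinylketene.

What would you say from the drawing alone? The forecaster expected the pentafluorophenyl group on C9 to lower the barrier relative to a bare ring. The forecaster reasoned that the methyl group on C2 would turn inward during the opening. That inward turn should cost energy, so the forecaster expected a barrier above that of a bare ring. What about the saddle point itself? The forecaster pictured C4-C2 stretched past its ring distance and still partly bonded there. It reasoned that the transition state would be central on the path.

Now let the calculation speak, and take the geometry next. The optimised saddle point has a single imaginary frequency of 569i cm-1. Which distance do you look at? Along the breaking bond the path runs from a C4-C2 distance of 1.56 Å at the reactant end of the path to a C4-C2 distance of 2.13 Å at the transition state. The forecast of 2.12 Å for C4-C2 was 0.01 Å too short, which counts as a hit.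

Next come the electrons. Charges are IAO charges and bond orders are Wiberg bond orders in the IAO basis, at B3LYP-D3(BJ)/def2-SVP. How far have the bonds come? The breaking bond stands at a bond order of 0.39 for C4-C2 at the transition state, and C4-C2 has covered 61% of the way to its product bond order. The other three bonds in play show a bond order of 1.37 for C4-C1, a bond order of 1.31 for C9-C2 and a bond order of 1.33 for C1-C9. The blind forecast that the transition state would be central does not hold: the transition state is late. And the shape of the path? Along the path the bonds change in one stage. Look at the two carbons of the breaking bond as well. The calculation gives C4 a charge of 0.37 e on C4 at the reactant end of the path and a charge of 0.40 e on C4 at the transition state. For its partner you find a charge of -0.14 e on C2 at the reactant end of the path and a charge of -0.19 e on C2 at the transition state.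

Now the energies. Barriers are counted from the reactant at its lowest located minimum; unless something else is named they are given in enthalpy, in the gas phase, at ωB97M-V/def2-TZVP//B3LYP-D3(BJ)/def2-SVP. How do the two sides of the arrow compare? The computed step has a reaction energy in enthalpy between the separate, relaxed molecules of the two sides at ωB97M-V/def2-TZVP//B3LYP-D3(BJ)/def2-SVP in the gas phase that comes to 0.5 kcal/mol. Does the surrounding medium move the climb? Take two continuum treatments. Going from the gas phase to the SMD (solvation model based on density) continuum model of toluene at B3LYP-D3(BJ)/def2-SVP, in electronic energy, raises the barrier, counted from the reactant at its lowest located minimum, by 1.3 kcal/mol. Going from the gas phase to the SMD (solvation model based on density) continuum model of acetonitrile at B3LYP-D3(BJ)/def2-SVP, in electronic energy, raises the barrier, counted from the reactant at its lowest located minimum, by 2.0 kcal/mol. And how high is the climb, level by level? On the geometries optimised at B3LYP-D3(BJ)/def2-SVP, the saddle point's and those of the minima on both sides, the barrier in enthalpy above the reactant at its lowest located minimum in the gas phase comes to 29.0 kcal/mol at B3LYP-D3(BJ)/def2-SVP, 31.5 kcal/mol at M06-2X/6-311+G(d,p), 33.5 kcal/mol at ωB97X-D/6-311+G(d,p), 34.3 kcal/mol at ωB97X-D/def2-SVP and 32.0 kcal/mol at ωB97M-V/def2-TZVP. The blind forecast of 29.0 kcal/mol for the barrier in enthalpy above the reactant at its lowest located minimum at ωB97M-V/def2-TZVP//B3LYP-D3(BJ)/def2-SVP in the gas phase was 3.0 kcal/mol too low.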